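`CC[N+:7](=[CH2:4])[O-:5].C[CH:2]=[S:1]`

Both reactions use the same partner, `C[CH:2]=[S:1]`, and the same set of reacting atoms: C4, N7 and O5 on one molecule, S1 and C2 on the other. Drawn for the ethyl member, the reaction is `CC[N+:7](=[CH2:4])[O-:5].C[CH:2]=[S:1]>>CC[N:7]1[CH2:4][S:1][C@H:2](C)[O:5]1`. C4-S1 forms and O5-C2 forms, and the product ring runs through N7, C4, S1, C2 and O5, five atoms in all. C4-N7 drops to a single bond, and S1-C2 drops to a single bond. The formal charges on N7 and O5 are gone in the product.

What differs is one group. The cyclopropyl member starts from `[CH2:4]=[N+:7]([O-:5])C1CC1`, the ethyl member from `[CH2:4]=[N+:7]([O-:5])CC`. The group stands on N7, an atom of the new ring that takes part in neither new bond. N7 is bonded to C4 and to O5, and each of those two atoms gains a new partner. The varied group therefore sits right next to both places where bonds are made.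

Does this one swap touch the barrier, and in which direction? The level is ωB97M-V/def2-TZVP//B3LYP-D3(BJ)/def2-SVP in the gas phase and the energies are given in electronic energy, unless something else is named; a barrier is counted from the separated molecules. Each member's transition state is the endo one; the exo paths are not compared here. Going from the cyclopropyl member to the ethyl member lowers the barrier in electronic energy above the separated molecules at ωB97M-V/def2-TZVP//B3LYP-D3(BJ)/def2-SVP in the gas phase by 1.6 kcal/mol, from -1.4 kcal/mol to -3.0 kcal/mol.

Where on the path does each transition state stand? The bond orders are of Wiberg's kind, in the IAO basis, at B3LYP-D3(BJ)/def2-SVP. The transition state is early in both members.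

How long are the two forming bonds at that point? The calculation finds lengths of 2.61 Å for C4-S1 and 1.99 Å for O5-C2 at the transition state of the cyclopropyl member, beside lengths of 2.60 Å for C4-S1 and 2.05 Å for O5-C2 at the transition state of the ethyl member.

Do the members part on the bond to sulfur, on the progress of the forming bonds, or on how evenly these bonds change? The two members are about the same in the C4-S1 distance, the mean share of their change in bond order that the two forming bonds have made and the synchronicity, all at the transition state.

Now O5-C2, the bond that closes at the oxygen attached to N7. O5-C2 at the transition state of the ethyl member, 2.05 Å, is longer than that bond at the transition state of the cyclopropyl member, 1.99 Å.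

Where does each reaction end, once the ring is closed and both sides have relaxed? The reaction energy in electronic energy between the separate, relaxed molecules of the two sides at ωB97M-V/def2-TZVP//B3LYP-D3(BJ)/def2-SVP in the gas phase for the cyclopropyl member, -35.5 kcal/mol, and that for the ethyl member, -34.6 kcal/mol, are about the same.

And how do the two barriers stand at the level used for the geometries? The barrier in electronic energy above the separated molecules at B3LYP-D3(BJ)/def2-SVP in the gas phase for the cyclopropyl member, -5.5 kcal/mol, is higher than that for the ethyl member, -6.9 kcal/mol.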